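A: Start from the drawings. The amino member is `N[C:8](=O)[NH:6]N[CH:7]=[O:3]`, the methyl member `C[C:8](=O)[NH:6]N[CH:7]=[O:3]`. The one change is the group on C8, the acyl carbon.
B: Where does C8 sit among the reacting atoms?
A: It is one of them. N6-C8 breaks, C8-O3 forms, and N6-C7 forms, which gives the three-membered ring of `N[C:8](=O)[O:3][CH:7]1N[NH:6]1` and `C[C:8](=O)[O:3][CH:7]1N[NH:6]1`. The reacting atoms N6, C7, O3 and C8 make a ring of four atoms at the transition state.
B: What would one expect from the structures alone?
A: The forecaster pictured C8 in transit between nitrogen and oxygen as an acylium-like carbon with positive character. It reasoned that an amino group should support such a carbon better than a methyl group would. The forecaster argued that the urea shares its carbonyl between two nitrogens, so the bond to be broken should have less double-bond character. It thought the reduced electrophilicity toward the oxygen would be outweighed. The forecaster expected the amino member to have the lower barrier by a definite margin.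
B: The convention, please.
A: In what comes now, barriers are counted from the minimum at the reactant end of the path; unless something else is named they are given in electronic energy, in the gas phase, at ωB97M-V/def2-TZVP//B3LYP-D3(BJ)/def2-SVP. On the ordering, the blind forecast that the amino member would have the lower barrier does not hold: the barrier in electronic energy above the minimum at the reactant end of the path at ωB97M-V/def2-TZVP//B3LYP-D3(BJ)/def2-SVP in the gas phase for the amino member, 74.0 kcal/mol, is higher than that for the methyl member, 71.4 kcal/mol.
B: And the size of the gap?
A: The blind forecast of 3.0 kcal/mol for the gap by which the amino member would lie below the other, both barriers taken in electronic energy above the minimum at the reactant end of the path at ωB97M-V/def2-TZVP//B3LYP-D3(BJ)/def2-SVP in the gas phase, came out 5.6 kcal/mol too large. Stated member to member, the barrier in electronic energy above the minimum at the reactant end of the path at ωB97M-V/def2-TZVP//B3LYP-D3(BJ)/def2-SVP in the gas phase of the amino member lies 2.6 kcal/mol above that of the methyl member.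
B: Now the transition states, bond by bond.
A: A note on terms: the bond orders are of Wiberg's kind, in the IAO basis and the charges are IAO charges, at B3LYP-D3(BJ)/def2-SVP. In the amino case, at the transition state of the amino member, N6-C7 is further along than N6-C8, and N6-C7 is further along than C8-O3 at the transition state of the amino member.
B: The methyl case?
A: N6-C7 is further along than N6-C8 at the transition state of the methyl member, and N6-C7 is further along than C8-O3 at the transition state of the methyl member. As to position on the path, the transition state is central in both members.
B: What charge sits on the migrating carbon?
A: In the computed charges, the charge on C8 at the transition state of the amino member, 0.55 e, is more positive than that at the transition state of the methyl member, 0.49 e. For the nitrogen it leaves, the charge on N6 at the transition state of the amino member, -0.18 e, is more positive than that at the transition state of the methyl member, -0.21 e.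
B: And the remaining descriptors?
A: The two members are about the same in the mean share of their change in bond order that the three forming and breaking bonds have made, the charge on C7, the charge on O3 and the synchronicity, all at the transition state.
B: Where does the step end?
A: The reaction energy in electronic energy between the minima at the two ends of the path at ωB97M-V/def2-TZVP//B3LYP-D3(BJ)/def2-SVP in the gas phase for the methyl member, 29.0 kcal/mol, and that for the amino member, 28.6 kcal/mol, are about the same.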